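`CCC[C:1]#[N+:7][S-:8].c1csc([CH:6]=[CH2:4])c1`

A straight propyl chain sits on C1 of one partner, and a thiophene ring sits on C6 of the other, joined through the ring carbon next to the ring sulfur: `CCC[C:1]#[N+:7][S-:8].c1csc([CH:6]=[CH2:4])c1>>CCC[C:1]1=[N:7][S:8][CH2:4][C@@H:6]1c1cccs1`. Take the left-hand molecule `CCC[C:1]#[N+:7][S-:8]` atom by atom. C1 carries the propyl chain and is triple-bonded to N7, N7 bears a formal plus charge, and S8 at the end of the row bears a formal minus charge. The atoms C1, N7 and S8 stand in a row, with C1 and S8 as its two ends. The other molecule `[CH2:4]=[CH:6]c1cccs1` is a vinyl thiophene. C6 is the vinyl carbon that holds one hydrogen and the ring, and C4 is the methylene end, with two hydrogens and nothing else on it.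

Which end goes to which? The product as drawn settles that: `CCC[C:1]1=[N:7][S:8][CH2:4][C@@H:6]1c1cccs1`. C1 is bonded to C6, so the carbon with the propyl chain and the carbon with the thiophene ring stand side by side. S8 is bonded to C4, so the methylene group sits next to sulfur. Two bonds form in this step, C1-C6 and S8-C4. The product has a five-membered ring that holds one nitrogen, one sulfur and three carbons. Going round it from the propyl-bearing carbon, C1 is double-bonded to N7, N7 is bonded to S8, S8 to C4, C4 to C6, and C6 back to C1. C6 keeps its hydrogen and the thiophene ring and is now a stereocentre, drawn as one of its two mirror forms. The sulfur of the thiophene ring is a separate atom from S8 and takes no part in the bond changes as drawn.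

Each number in a solvent rests on single points at the gas-phase geometries, in electronic energy at B3LYP-D3(BJ)/def2-SVP, and is set against the gas phase; the barrier is counted from the complex of the two partners; up to 0.5 kcal/mol counts as about the same. The calculation gives this ring closure a barrier of 11.5 kcal/mol in the gas phase. The propyl chain and the thiophene ring stay as drawn on both sides of the arrow. With the conductor-like model, acetonitrile raises the barrier by 2.3 kcal/mol; toluene raises it by 1.2 kcal/mol. With SMD, acetonitrile raises the barrier by 2.2 kcal/mol; toluene raises it by 1.4 kcal/mol. Which of the two continuum models is used, the conductor-like one or SMD, moves the barrier by no more than 0.5 kcal/mol for either solvent. By charge is meant the IAO charge. The labelled atoms are C1, N7 and S8 of the row in the one partner and C6 and C4 of the vinyl group in the other; C1-C6 and S8-C4 form, C6-C4 drops to a single bond, and C1-N7 is drawn triple on the left of the arrow and double on the right. Signs aside, the labelled atoms bear about as much charge at the transition state as at the reactant end of the path. Of every 100 steps computed alike whose labelled atoms bear about as much charge, signs aside, at the transition state, acetonitrile in the conductor-like model lowers the barrier in 48, leaves it about the same in 35 and raises it in 17: this step is one of the 17 with the higher barrier; in SMD acetonitrile raises this step's barrier.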